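`CC[C:8](C)=[N+:2]=[N-:6].C[C:7]#[C:5]Br`

The ring of atoms in which the bonds change has five members at the saddle point, C8, N2, N6, C7 and C5, and they come from two small molecules: `CC[C:8](C)=[N+:2]=[N-:6].C[C:7]#[C:5]Br>>CC[C@@:8]1(C)[N:2]=[N:6][C:7](C)=[C:5]1Br`. On the left stand the diazo compound `CCC(C)=[N+]=[N-]` and the alkyne `CC#CBr`; on the right stands the ring product `CC[C@@]1(C)N=NC(C)=C1Br`. As drawn, from left to right, this step is a 1,3-dipolar cycloaddition of a diazo compound to an alkyne.

Take the diazo compound atom by atom. C8 is the carbon of the diazo group; it bears a methyl group and an ethyl group and has no hydrogen on it. C8 is double-bonded to N2, which carries the formal positive charge, and N2 is double-bonded to N6, the terminal nitrogen, which carries the formal negative charge. N6 bears no group at all. In the alkyne, C5 and C7 are the two carbons of the triple bond. C7 bears a methyl group and C5 bears a bromine atom, so the two ends of the triple bond differ. The two ends of the diazo unit differ as well: a carbon with two alkyl groups at one end, a bare nitrogen at the other.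

Two pairings of these ends can be drawn, and the product as drawn has one of them: C8 joins C5, the carbon with the bromine, and N6 joins C7, the carbon with the methyl group. So two bonds form, C8-C5 and N6-C7, and no bond breaks as drawn. C8-N2 drops to a single bond. C5-C7 goes from a triple bond to a double bond in the drawing. N2-N6 is drawn as a double bond on both sides of the arrow.

The product is a ring of five atoms as drawn. C8 is now a ring carbon with four different neighbours, the methyl group, the ethyl group, N2 and C5, and the product is drawn as one configuration at that centre. The bromine stays on C5, right next to C8. The methyl group stays on C7, right next to N6.

A bond's progress is the share made of its change in Wiberg bond order from end to end of the path; the energies, electronic, in the gas phase, at B3LYP-D3(BJ)/def2-SVP, count from the complex of the two partners. 12.9 kcal/mol up to the saddle point, -56.7 kcal/mol from end to end of the path. The saddle point in numbers: C8-C5 2.33 Å (bond order 0.25) and N6-C7 2.40 Å (bond order 0.20). The 233 steps of its class, computed alike, have a median of 27% for how far the two forming bonds have come at the saddle point, and eight of ten lie between 23% and 30%; here it is 22% on the mean: this step lies at the lower edge of that span, within a point of its end. These steps split at their median reaction energy, -44.0 kcal/mol: the more downhill half has its saddle points at a median of 25%, the other half at 28%: in this class the bonds have come less far at the saddle points of the more downhill steps; this step is of the more downhill half. Over 87 classes computed alike the classes' saddle points lie at a median of 27% in the most downhill third of the classes, by their median reaction energies (-107.9 kcal/mol to -31.5 kcal/mol), of 39% in the middle third and of 51% in the third at the uphill end (-9.5 kcal/mol to +39.7 kcal/mol); this step's class, at -44.0 kcal/mol, stands in the first third; for related steps textbooks know this direction, the more downhill the earlier the saddle point, as the Hammond postulate. In this step's class the bonds have come within 4 points of the class's median in eight of ten or more of the steps: so much to allow for on a next step of the class; less far the more downhill that next step is.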